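The ring of atoms in which the bonds change can be traced in the reaction as drawn: `Cl[C:2]([CH:1]=[CH2:7])=[CH2:4].C/[CH:3]=[CH:6]/C=O>>C[C@H:3]1[CH2:4][C:2](Cl)=[CH:1][CH2:7][C@@H:6]1C=O`

As drawn, from left to right, this step is a Diels-Alder reaction.

Which atoms make up that ring? In the chlorine-bearing molecule on the left, the chain runs C7, C1, C2, C4, and the chlorine stands on C2. In the second molecule, C3 carries a methyl group and C6 carries a formyl group. At the transition state the reacting atoms form a ring of six atoms. This saddle point is exo, with the formyl group as the reference group, and s-cis.

What has to change on the way across? C7-C6 forms and C4-C3 forms; these are the two new bonds. In the drawing, C1-C2 rises to a double bond, while C7-C1, C2-C4 and C6-C3 each drop to a single bond. Read around the product, the ring runs C3, C4, C2, C1, C7, C6 and back to C3. The chlorine stays on C2, which now carries the double bond to C1.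

How high is the saddle point, and is its barrier one number or several? What follows is electronic energy at ωB97M-V/def2-TZVP on geometries from B3LYP-D3(BJ)/def2-SVP in the gas phase, with each barrier counted from the separated molecules, wherever nothing else is named. For this saddle point, the calculation gives a barrier of 18.6 kcal/mol above the separated molecules, in electronic energy at ωB97M-V/def2-TZVP//B3LYP-D3(BJ)/def2-SVP in the gas phase.

What becomes of that figure when the geometries stay and the level of theory changes? On the geometries optimised at B3LYP-D3(BJ)/def2-SVP, the saddle point's and those of the minima on both sides, the barrier in electronic energy above the separated molecules in the gas phase comes to 11.4 kcal/mol at B3LYP-D3(BJ)/def2-SVP, 15.7 kcal/mol at B3LYP-D3(BJ)/def2-TZVP, 13.6 kcal/mol at M06-2X/6-31G(d), 9.5 kcal/mol at PBE0-D3(BJ)/def2-SVP and 18.6 kcal/mol at ωB97M-V/def2-TZVP.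

How does each figure compare with the one from the level that produced the geometries? Taking that level as the reference, from B3LYP-D3(BJ)/def2-SVP to B3LYP-D3(BJ)/def2-TZVP//B3LYP-D3(BJ)/def2-SVP the barrier, counted from the separated molecules, rises by 4.3 kcal/mol; both barriers are in electronic energy in the gas phase. In the same comparison, from B3LYP-D3(BJ)/def2-SVP to M06-2X/6-31G(d)//B3LYP-D3(BJ)/def2-SVP the barrier, counted from the separated molecules, rises by 2.2 kcal/mol; both barriers are in electronic energy in the gas phase, while from B3LYP-D3(BJ)/def2-SVP to PBE0-D3(BJ)/def2-SVP//B3LYP-D3(BJ)/def2-SVP the barrier, counted from the separated molecules, falls by 1.9 kcal/mol; both barriers are in electronic energy in the gas phase.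

Does a continuum around the molecules move the barrier? The calculation treats two solvents, each with two models. For one solvent, going from the gas phase to a conductor-like polarizable continuum model of acetonitrile at B3LYP-D3(BJ)/def2-SVP, in electronic energy, raises the barrier, counted from the separated molecules, by 1.6 kcal/mol, and going from the gas phase to the SMD (solvation model based on density) continuum model of acetonitrile at B3LYP-D3(BJ)/def2-SVP, in electronic energy, raises the barrier, counted from the separated molecules, by 1.3 kcal/mol. For the other solvent, going from the gas phase to a conductor-like polarizable continuum model of toluene at B3LYP-D3(BJ)/def2-SVP, in electronic energy, moves the barrier, counted from the separated molecules, by 0.8 kcal/mol: the two values count as about the same, and going from the gas phase to the SMD (solvation model based on density) continuum model of toluene at B3LYP-D3(BJ)/def2-SVP, in electronic energy, moves the barrier, counted from the separated molecules, by 1.0 kcal/mol: the two values count as about the same.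

Where does the step lead, once both new bonds stand in the product ring?

The step has a reaction energy that comes to -33.8 kcal/mol between the minima at the two ends of the path, in electronic energy at B3LYP-D3(BJ)/def2-SVP in the gas phase.

It also has a reaction energy that comes to -37.7 kcal/mol between the minima at the two ends of the path, in electronic energy at ωB97M-V/def2-TZVP//B3LYP-D3(BJ)/def2-SVP in the gas phase.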